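`C[C:3](C)=[C:4]=O.c1coc([C:2]#[CH:8])c1>>C[C:3]1(C)[C:4](=O)[C:2](c2ccco2)=[CH:8]1`

`C[C:3](C)=[C:4]=O.C[C:2]#[CH:8]>>C[C:3]1(C)[C:4](=O)[C:2](C)=[CH:8]1`

One class holds both reactions shown: taken from left to right as drawn, either one is a [2+2] cycloaddition of a ketene with an alkyne to a cyclobutenone.

The 2-furyl member and the methyl member start from the same ketene, with two methyl groups on C3 and the oxygen on C4. The partner on the left-hand side of each is a terminal alkyne, with C2 as the inner carbon and C8 as the end carbon that carries the hydrogen. The right-hand side of each is a single molecule, a cyclobutenone with a four-membered ring. C3, C4, C2 and C8 make up that ring. The right-hand side has two bonds that the left-hand side lacks: C3-C8 forms, and C4-C2 forms. No atom leaves. C3-C4 drops to a single bond, and C2-C8 drops from a triple to a double bond. The one group that is changed is the substituent on C2: a 2-furyl ring in the 2-furyl member, a methyl group in the methyl member. On the left-hand side this group sits directly on C2, an alkyne carbon whose bonds change. On the right-hand side it sits on that same atom, now a ring carbon bonded to C4 and C8.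

Which member has the lower, that is the more negative, reaction energy is said only for differences above 1.0 kcal/mol; the same structures, those optimised in the gas phase, are used in both media; only the medium changes; the reaction energies stay electronic and at B3LYP-D3(BJ)/def2-SVP; for both members the reaction energy is taken between the separate, relaxed molecules of the two sides, right-hand side less left-hand side.

The 2-furyl member has a reaction energy of -48.7 kcal/mol in the gas phase, the methyl member one of -44.7 kcal/mol, so that the 2-furyl member lies 4.0 kcal/mol lower.

In a conductor-like polarizable continuum model of acetonitrile the reaction energy of the 2-furyl member is -47.9 kcal/mol and that of the methyl member -44.2 kcal/mol; the difference comes to 3.7 kcal/mol, and the lower value belongs to the 2-furyl member.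

The difference, the methyl member's reaction energy less the 2-furyl member's, is what a formal exchange would cost or give: the methyl member's reaction forwards together with the 2-furyl member's backwards.

Between the gas phase and the conductor-like model of acetonitrile the shifts in reaction energy are +0.8 kcal/mol for the 2-furyl member, +0.5 kcal/mol for the methyl member: the difference goes from +4.0 kcal/mol to +3.7 kcal/mol, a change of 0.3 kcal/mol.

The count for this class covers 63 pairs built from 55 reactions: a reaction energy shifts by 0.8 kcal/mol in the median, a difference by 0.6 kcal/mol (sizes only); eight in ten differences change by 1.8 kcal/mol at most; ranking is possible in the gas phase for 57 pairs: in the conductor-like model of acetonitrile the ranking comes out the same in 54, opposite in none, too close to call in 3; that count includes this pair.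

If a further pair from the class is to be judged, the difference in the gas phase serves as the estimate in the conductor-like model of acetonitrile, to within 1.8 kcal/mol eight times out of ten; in 54 of the 57 ranked pairs the lower member stays the same; for a single reaction energy the median shift is 0.8 kcal/mol, above the difference's 0.6 kcal/mol yet under two times that; agreement between the two settings is counted; the accuracy of the continuum model is a separate matter.

This pair's own difference changes by 0.3 kcal/mol between the two settings, within the rule's 1.8 kcal/mol; the 2-furyl member stays the lower member, in the gas phase and in the conductor-like model of acetonitrile.

How often such an estimate holds was counted on some computed cases of the class; for further cases it may hold less often.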